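A first thought belongs to this drawn step: `[C:2](C)([CH3:3])(C)[O:9][C:6](=[O:1])N(n1c2c(c(O)c(c1=O)C1Nc3c(cccc3)S(N=1)(=O)=O)cccc2)C1CCC1>>[C:2](=[CH2:3])(C)C.c1ccc2c(S(N=C(N2)c2c(c3ccccc3n(N([C:6](=[O:9])[OH:1])C3CCC3)c2=O)O)(=O)=O)c1`. The forecaster pictured a concerted cyclic elimination. In kind, the step is a loss of isobutene from a tert-butyl carbamate.

C2 carries three methyl carbons, and C3 is one of them. C6 carries O1, O9 and a nitrogen with a cyclobutyl ring. Between the two sides O1-H3 forms, while C2-O9 and C3-H3 break. C6-O1 becomes single, O9-C6 turns into a double bond, and C2-C3 becomes a double bond.

What should the transition state look like? The forecaster expected a strongly asynchronous step. It reasoned that C2-O9 would stretch well ahead of the proton transfer. It pictured a tight ion pair, with a tertiary cation-like fragment sitting on a carboxylate-like unit. The forecaster expected H3 to be in transit between carbon and oxygen, and it reasoned that the proton transfer would stay behind the carbon-oxygen cleavage.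

How high should the barrier be? The forecaster reasoned that the tertiary centre would stabilise the positive charge through its methyl groups. It thought that the electron-poor ring nitrogen of the quinolone would make the carbamate a better leaving group. It also thought that O1 would be less basic and that the nitrogen on C6 would donate less into the carbonyl. These effects should roughly offset, with a slight net lowering against an ordinary carbamate. The forecaster reasoned that the gas phase would offer no help to charge separation. It judged that a carbamate should need a little less than a simple tert-butyl ester.

Now the energies. Both energies and geometries were obtained with a neural network potential named OrbMol v2. The potential stands in for ωB97M-V/def2-TZVPD. A small network taught on like steps at the potential's target DFT level adjusted the electronic energies and left the geometries unchanged. The scale is gas-phase electronic energy, from the minimum on the reactant side. Between the two sides stands a 10.4 kcal/mol reaction energy from one end of the path to the other, where the products remain together as one complex. The climb itself comes out as an activation barrier of 39.7 kcal/mol. The blind forecast of 38.0 kcal/mol for the barrier ended up 1.7 kcal/mol too low. The barrier comes from one starting conformer.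

Next, the carbon-oxygen bond that breaks. The reactant has a C2-O9 distance of 1.47 Å in the path's first minimum, and the saddle point has C2-O9 of length 2.24 Å at the transition state. The forecast of 2.30 Å for C2-O9 lay 0.06 Å too long.

On the carbon side of the moving hydrogen, the reactant has a C3-H3 distance of 1.09 Å at the path's start, and the saddle point has C3-H3 measuring 1.24 Å at the saddle point.

How far have the bonds changed in that one picture? GFN2-xTB gave the bond orders, of Wiberg's kind. The saddle point carries C3-H3 with a bond order of 0.56 in the transition structure, C2-O9 with a bond order of 0.17 and O1-H3 with a bond order of 0.26. Around the carbamate carbon and the alkene carbons it carries C6-O1 with a bond order of 1.36, O9-C6 with a bond order of 1.46 and C2-C3 with a bond order of 1.37.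

One length remains, on the side of O1. The product has an O1-H3 length of 0.98 Å at the path's end, and the saddle point has O1-H3 measuring 1.42 Å at the saddle point. The guess of 1.35 Å for O1-H3 was 0.07 Å too short. Zero-point energy is left out of the electronic energies, while a hydrogen moves in this step.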